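Bonds to make and bonds to break, by atom label, all come off this drawing: `CC(C)C[c:8]1[n:11][n:4][cH:3][n:7][n:2]1.[CH:10]#[CH:1]>>CC(C)C[C@:8]12[N:11]=[N:4][C@H:3]([N:7]=[N:2]1)[CH:1]=[CH:10]2`. The step drawn here, read from left to right, is a Diels-Alder reaction of an azine with an alkyne. On the left stands a six-membered ring of four nitrogens and two carbons, the nitrogens in two adjacent pairs. Its partner is acetylene, two carbons joined by a triple bond. On the right stands one molecule, a bicycle: two bridgehead carbons joined by three bridges of two atoms each, two of them nitrogen pairs and one a pair of carbons. New on the product side are two bonds, C8-C10 and C3-C1. Nothing is gone outright: as drawn, no bond breaks. C8 and C3, the carbons of the azine ring, are the bridgeheads of the product, and C10 and C1 are its carbon bridge. C10-C1 goes from a triple to a double bond. In the azine ring, N2-N7 rises to a double bond, and N11-N4 rises to a double bond. C8-N2, C8-N11, N7-C3 and N4-C3 each drop to a single bond. At the reacting atoms, C8 carries the isobutyl group through its methylene, C3 carries a hydrogen, and C10 and C1 carry one hydrogen each. Throughout this class two molecules become one; each reaction energy is the difference between the separate, relaxed molecules of the two sides: what the product side has, less what the reactant side has; geometries, harmonic frequencies and energies are all computed at B3LYP-D3(BJ)/def2-SVP in the gas phase. The correction of this step is +4.1 kcal/mol: its reaction energy is -40.8 kcal/mol in electronic energy and -36.7 kcal/mol with zero-point energy. The correction is a change in zero-point energy, the energy that every vibration keeps even at absolute zero: two molecules end as one, so free motion has turned into further vibrations, and the product side holds more zero-point energy. Across all classes, over 30,156 computed steps in which two molecules become one (none larger than 28 non-hydrogen atoms), the corrections centre on a median of +4.5 kcal/mol, with four in five between +3.4 kcal/mol and +5.6 kcal/mol; a step of an unknown class can go by the rule by the count of molecules: add 4.5 kcal/mol to its electronic reaction energy, with a margin of 1.1 kcal/mol. That margin comes from the classes counted, most of them cycloadditions, and holds less often outside them. In this class by itself 182 steps are counted: a median correction of +3.5 kcal/mol, with four in five from +3.0 kcal/mol to +3.9 kcal/mol; this step's own correction lies over that range. For a further step of the class: add 3.5 kcal/mol to its electronic reaction energy to obtain the one with zero-point energy; margin 0.5 kcal/mol, and at least four in five of the counted corrections lie that near the median; both margins are on the correction between the two kinds of energy, neither on the level's own error. On this step, by the count of molecules alone, -40.8 kcal/mol plus 4.5 kcal/mol gives -36.3 kcal/mol, which lies 0.4 kcal/mol from the computed -36.7 kcal/mol: inside the count's margin of 1.1 kcal/mol. With the class known, -40.8 kcal/mol plus 3.5 kcal/mol comes to -37.3 kcal/mol, which leaves 0.6 kcal/mol to the computed -36.7 kcal/mol, outside the class's margin of 0.5 kcal/mol; the nearer estimate is the one by the count of molecules.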